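`O=[C:3]1[CH2:5][CH:4]=[C:2](C(F)(F)F)[CH2:7][O:1]1`

In this step C5-C3 breaks, C7-O1 breaks, C5-C4 rises to a double bond, C2-C7 rises to a double bond, O1-C3 rises to a double bond, and C4-C2 drops to a single bond. No bond forms between atoms that are apart in the reactant. With these labels the reaction is written `O=[C:3]1[CH2:5][CH:4]=[C:2](C(F)(F)F)[CH2:7][O:1]1>>O=[C:3]=[O:1].FC(F)(F)[C:2]([CH:4]=[CH2:5])=[CH2:7]`. The reactant, `O=[C:3]1[CH2:5][CH:4]=[C:2](C(F)(F)F)[CH2:7][O:1]1`, is a six-membered ring that holds one oxygen atom and a carbonyl group. Going round it from the ring oxygen O1, one meets C3, C5, C4, C2 and C7, and C7 is bonded back to O1. C3 is the carbonyl carbon: it carries the exocyclic oxygen and is bonded to O1, so these three atoms make up an ester group inside the ring. C5 is a methylene group between C3 and the alkene carbon C4. C4 carries one hydrogen and is doubly bonded to C2. C2 has no hydrogen; it carries the trifluoromethyl group, the only carbon substituent on the ring, and is also bonded to C7, a second methylene group, which holds the ring oxygen. The trifluoromethyl group thus stands directly on a reacting atom, next to C4 and C7. Two products come out. C3, O1 and the exocyclic oxygen leave as carbon dioxide, `O=[C:3]=[O:1]`, with C3 as its central atom. The four carbons C7, C2, C4 and C5 stay joined in that order as an open chain, the diene `[CH2:5]=[CH:4][C:2](=[CH2:7])C(F)(F)F`. C7 and C5 are its two methylene ends, each with its two hydrogens. C4 is an inner carbon and keeps its one hydrogen. C2 is the other inner carbon and keeps the trifluoromethyl group, which in the diene stands beside the methylene end C7. No hydrogen or fluorine atom changes its partner.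

34 reactions that we have computed ourselves make up a card of this reaction's class: each, as drawn, a retro-hetero-Diels-Alder loss of carbon dioxide from a 3,6-dihydro-2-pyranone to a diene, each with a path that joins its two ends; all of them start from a 3,6-dihydro-2-pyranone with a group at position 5. At ωB97M-V/def2-TZVP//B3LYP-D3(BJ)/def2-SVP in the gas phase, all energies are electronic; a barrier counts from the minimum at the reactant end of the path. The card's barriers have a median of 46.3 kcal/mol; eight of ten lie between 44.6 kcal/mol and 47.2 kcal/mol. Tried on its own members, each left out in turn, the median of the others misses the calculated barrier by 0.8 kcal/mol on the mean; 85% of these estimates lie within two kcal/mol. Made without this reaction, the estimate is 46.3 kcal/mol. Calculated, the barrier is 46.9 kcal/mol. That lies inside the span of the card's middle eight tenths. The estimate missed by 0.6 kcal/mol, too low; that is about as large as the card's mean error of 0.8 kcal/mol. At the saddle point, C5-C3 measures 1.77 Å to 1.82 Å in eight of ten of the card's reactions, 1.79 Å by the card's estimate and 1.83 Å in the calculation; C7-O1 measures 2.13 Å to 2.18 Å in eight of ten of the card's reactions, 2.16 Å by the card's estimate and 2.10 Å in the calculation. The saddle point is central, judged by how far the bond changes have come.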